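`C/[N+:1]([O-:6])=[CH:2]/c1cccs1.C[C:9](C)=[S:4]`

One group is all that separates these two reactions: the substituent on C2 is a 2-thienyl ring in one member and a 3-chlorophenyl ring in the other. The 2-thienyl reaction, with its reacting atoms labelled, runs `C/[N+:1]([O-:6])=[CH:2]/c1cccs1.C[C:9](C)=[S:4]>>C[N:1]1[O:6][C:9](C)(C)[S:4][C@@H:2]1c1cccs1`. Putting the 3-chlorophenyl ring in place of the thiophene ring leaves every labelled atom where it was.

What can be read from the drawing alone? On the left, C2 is doubly bonded to N1, N1 carries O6, and the partner brings the double bond S4-C9. On the right, a five-membered ring of N1, O6, C9, S4 and C2 has closed. Two bonds form, C2-S4 and O6-C9. C2-N1 drops to a single bond, and so does S4-C9. The varied group sits directly on C2, an atom that gains a bond; neither O6 nor C9 is attached to C2.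

That leaves three things to establish. What does this one exchange do to the barrier? Does its mark stay at C2, or does it reach O6-C9? Where does each reaction end?

No energy means anything until its terms are fixed: the setting, unless another is named: electronic energy, ωB97M-V/def2-TZVP//B3LYP-D3(BJ)/def2-SVP, the gas phase, with a barrier measured from the complex of the two partners. Now the barrier. In the calculation, from the 3-chlorophenyl member to the 2-thienyl member the barrier in electronic energy above the complex of the two partners at ωB97M-V/def2-TZVP//B3LYP-D3(BJ)/def2-SVP in the gas phase goes up by 2.2 kcal/mol, from 8.9 kcal/mol to 11.1 kcal/mol.

A barrier alone says nothing about structure, so each transition state has to be inspected. Start with the bond that closes on the changed atom, C2-S4, and with its companion O6-C9. The optimised structures have lengths of 2.54 Å for C2-S4 and 1.96 Å for O6-C9 at the transition state of the 3-chlorophenyl member, against lengths of 2.52 Å for C2-S4 and 1.91 Å for O6-C9 at the transition state of the 2-thienyl member.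

Charges enter the comparison next, and the term needs defining: by bond order is meant the Wiberg bond order in the IAO basis, by charge the IAO charge, at B3LYP-D3(BJ)/def2-SVP. Which of these quantities actually separate the two members? Side by side, the two members are about the same in the C2-S4 distance, the charge on C2, the charge on O6, the charge on S4 and the charge on C9, all at the transition state.

What about the bond that touches neither C2 nor the group on it? O6-C9 at the transition state of the 3-chlorophenyl member, 1.96 Å, is longer than that bond at the transition state of the 2-thienyl member, 1.91 Å.

Where does each transition state stand along its own path? The transition state of the 3-chlorophenyl member is early, and the transition state of the 2-thienyl member is central.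

And where do the two paths end? The reaction energy in electronic energy between the minima at the two ends of the path at ωB97M-V/def2-TZVP//B3LYP-D3(BJ)/def2-SVP in the gas phase for the 2-thienyl member, -14.4 kcal/mol, is higher than that for the 3-chlorophenyl member, -19.4 kcal/mol.

One check remains: what do the two barriers come to at the level that produced the geometries? The calculation arrives at a barrier of 7.5 kcal/mol in electronic energy above the complex of the two partners at B3LYP-D3(BJ)/def2-SVP in the gas phase for the 3-chlorophenyl member. Beside it stands a barrier of 10.1 kcal/mol in electronic energy above the complex of the two partners at B3LYP-D3(BJ)/def2-SVP in the gas phase for the 2-thienyl member.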